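What happens when these two molecules meet, `c1ccc([C:5]([CH:4]=[C:9]=[O:8])=[O:10])cc1.FC(F)C[CH:2]=[O:7]>>FC(F)C[C@@H:2]1[O:10][C:5](c2ccccc2)=[CH:4][C:9](=[O:8])[O:7]1`, and how high is the barrier they must cross?

The forecaster thought the ketene carbon C9 the most electrophilic site in either molecule. Let us read the drawing with that thought in mind. The step drawn here, read from left to right, is a [4+2] cycloaddition of an alpha-oxoketene with a carbonyl compound to a 1,3-dioxin-4-one. Partner A is `[O:8]=[C:9]=[CH:4][C:5](=[O:10])c1ccccc1`, which bears C4, C5, O8, C9 and O10, and partner B is `[O:7]=[CH:2]CC(F)F`, which bears C2 and O7.

Go through the chain atom by atom. The ketone oxygen O10 sits on C5, C5 carries the phenyl ring and is joined to C4, and C4 is joined to the ketene carbon C9, which carries O8. The aldehyde brings C2 and O7, and C2 bears a methylene group that ends in a difluoromethyl group. Two bonds form, O10-C2 and C9-O7, and they close a six-membered ring of O10, C5, C4, C9, O7 and C2. In the product, C2-O7, C4-C9 and O10-C5 each drop to a single bond, and C5-C4 rises to a double bond.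

Now back to the reasoning from the structures. The forecaster reasoned that O7 should reach toward C9 first. It expected C9-O7 to look like a stretched single bond at the transition state. The forecaster reasoned that O10 was a relatively soft donor, and that C2 should become strongly electrophilic only once O7 had begun to donate. It expected O10-C2 to stay long and only partly formed. The forecaster reasoned that so polar a ketene should add easily, and it guessed a barrier to match above the separated molecules. The forecaster concluded that the transition state should be central overall.

Now we can look at the optimised saddle point. It has a single imaginary frequency of 125i cm-1, and of the stretching of the two forming bonds in the imaginary mode, C9-O7 makes up 71%. Take the bond to the ketene carbon: the structure has C9-O7 at 2.12 Å at the transition state. The forecast of 1.85 Å for C9-O7 was 0.27 Å too short. The bond at the other end of the ring comes in with O10-C2 at 2.26 Å. On that distance, the forecast of 2.30 Å for O10-C2 was 0.04 Å too long, which counts as a hit. For scale, the finished ring holds C9-O7 at 1.39 Å at the product end of the path and O10-C2 at 1.43 Å.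

Next we turn from lengths to bond orders, and here the bond orders are of Wiberg's kind, in the IAO basis and the charges are IAO charges, at B3LYP-D3(BJ)/def2-SVP. The two new bonds carry a bond order of 0.19 for C9-O7 at the transition state and a bond order of 0.13 for O10-C2. Around the ring, the old bonds show a bond order of 1.74 for C2-O7, a bond order of 1.48 for C4-C9 and a bond order of 1.61 for O10-C5. On average the two forming bonds stand at 16% of their change in bond order. As for the look of the transition state, the blind forecast that the transition state would be central does not hold: this is an early transition state. Between the partners, partner A has taken up 0.05 e of charge at the transition state, and partner B has given up 0.05 e of charge at the transition state.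

That leaves the energy, which is what you asked about. One convention comes with it: the level is ωB97M-V/def2-TZVP//B3LYP-D3(BJ)/def2-SVP in the gas phase and the energies are given in electronic energy with zero-point energy, unless something else is named; a barrier is counted from the separated molecules. Start with the shapes of the two partners. Partner A needs 11.4 kcal/mol of electronic energy to distort partner A into its transition-state shape at B3LYP-D3(BJ)/def2-SVP in the gas phase. Partner B needs 2.3 kcal/mol of electronic energy to distort partner B into its transition-state shape at B3LYP-D3(BJ)/def2-SVP in the gas phase. Against those two costs stands an electronic interaction energy of -18.3 kcal/mol between the two distorted partners at the transition state at B3LYP-D3(BJ)/def2-SVP in the gas phase. Over the whole step, the calculation arrives at a reaction energy in electronic energy with zero-point energy between the separate, relaxed molecules of the two sides at ωB97M-V/def2-TZVP//B3LYP-D3(BJ)/def2-SVP in the gas phase that comes to -28.7 kcal/mol. And so to your question: the climb itself comes out as a 2.6 kcal/mol barrier in electronic energy with zero-point energy above the separated molecules at ωB97M-V/def2-TZVP//B3LYP-D3(BJ)/def2-SVP in the gas phase. The blind forecast of 12.0 kcal/mol for the barrier in electronic energy with zero-point energy above the separated molecules at ωB97M-V/def2-TZVP//B3LYP-D3(BJ)/def2-SVP in the gas phase was 9.4 kcal/mol too high.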